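Bonds to make and break in `CC[C:8]#[N+:2][N-:5]C.C1CC1[N:4]=[CH2:3]>>CC[C:8]1=[N:2][N:5](C)[CH2:3][N:4]1C1CC1`: C8-N4 and N5-C3 are the two that form, and no bond between labelled atoms breaks outright. The step drawn here, read from left to right, is a 1,3-dipolar cycloaddition of a nitrile imine to an imine. Left-hand partner, `CC[C:8]#[N+:2][N-:5]C`: a chain of three labelled atoms, C8, N2, N5. C8 carries an ethyl group and is triple-bonded to N2; N2 has the formal plus charge; N5 has the formal minus charge and a methyl group. Other partner, `[CH2:3]=[N:4]C1CC1`: C3 is a methylene end, double-bonded to N4, and N4 carries a cyclopropyl group. Note the pairing: C8 bonds to the nitrogen N4 and N5 bonds to the carbon C3, so the ethyl-bearing carbon ends up next to the cyclopropyl-bearing nitrogen. N4-C3 drops to a single bond. C8-N2 is drawn triple on the left and double on the right. Product, `CC[C:8]1=[N:2][N:5](C)[CH2:3][N:4]1C1CC1`: a five-membered ring, in the order C8, N2, N5, C3, N4, with no formal charges left. Every barrier is taken from the separated molecules; all barriers rest on electronic energies from B3LYP-D3(BJ)/def2-SVP; no structure was relaxed in a solvent model: each such model acts on the gas-phase geometries as they are. In a conductor-like polarizable continuum model of acetonitrile this step's barrier is 5.5 kcal/mol; in the SMD (solvation model based on density) continuum model of acetonitrile it is 5.2 kcal/mol, a shift of -0.3 kcal/mol with the change of model. Among the steps counted for the class, 38 in all, a median shift of -0.9 kcal/mol is found, and a span of -1.5 kcal/mol to -0.3 kcal/mol for eight of ten; this step belongs to those counted and lies at the upper edge of that span. As for a further step of this class, the class's rule gives that step's barrier in the SMD model of acetonitrile as the one in the conductor-like model of acetonitrile less 0.9 kcal/mol; the margin that goes with the estimate is 0.6 kcal/mol, the farthest that the span runs from its median; no error of a continuum model is in that margin, only the spread of the shift; more than half of the median shift is margin here (0.6 kcal/mol of 0.9 kcal/mol): the direction carries to a further step, the size much less so. Carried out on this step, the rule gives 5.5 kcal/mol less 0.9 kcal/mol, that is 4.6 kcal/mol; the barrier computed in the SMD model of acetonitrile is 5.2 kcal/mol, so that 0.6 kcal/mol lies between the two, inside the margin; without the 0.9 kcal/mol of the rule the gap is 0.3 kcal/mol, the smaller of the two: here the 0.9 kcal/mol takes the estimate further off.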